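I read the drawing before anything else. The reactant is `CC(C)(C)[C:5]12O[N:4]1[C:9](N)=[CH:7]2`. C5 carries the tert-butyl group. C5 is also bonded to the oxygen, to N4 and to C7. N4 is bonded to the same oxygen and to C9. C9 carries the amino group and is drawn with a double bond to C7. So I count two small rings that share one edge: a three-membered ring of C5, N4 and the oxygen, and a four-membered ring of C5, N4, C9 and C7.

The product is `CC(C)(C)[c:5]1o[n:4][c:9](N)[cH:7]1`. Here the oxygen sits between C5 and N4, and the five ring atoms form one ring. In the product C5 and N4 are no longer bonded. I commit to that: C5-N4 breaks, and nothing new forms. The other ring bonds only shift in bond order.

What would one expect from the structures alone? The forecaster reasoned that the shared bond is weak in the reactant. It reasoned that the product should be greatly stabilised by the merging of the two small rings into one conjugated ring. The forecaster argued that the amino group would help to spread the electron deficiency developing at C5 and the new character at N4. The forecaster concluded that C5-N4 should be only somewhat stretched at the saddle point, and that the barrier should be low for a ring opening of this kind.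

Now the saddle point. How long is the breaking bond there? The calculation gives C5-N4 at 1.88 Å at the transition state. On that length: the forecast of 1.90 Å for C5-N4 came out 0.02 Å too long, which counts as a hit.

How far has the bond come? A word on the measure: bond orders are Wiberg bond orders in the IAO basis and charges are IAO charges, at B3LYP-D3(BJ)/def2-SVP on the data set's geometries. The calculation finds a C5-N4 bond order of 0.42 at the transition state. On its share of the change: C5-N4 has made 64% of its change in bond order. The neighbouring ring bonds show a C9-C7 bond order of 1.48 and a C9-N4 bond order of 1.09. Where does the charge sit? The calculation puts C5 with a charge of 0.43 e and N4 with a charge of -0.34 e. On the place of the saddle point between the two sides: the transition state is late.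

Now I need energies. The convention: what follows is electronic energy at B3LYP-D3/TZVP in the gas phase wherever nothing else is named, with each barrier counted from the reactant as the data set optimised it on its own. The RGD1 data set reports no path followed from this saddle point at a DFT level; it assigned the saddle point to this reaction with a trained classifier; the energies, at B3LYP-D3/TZVP, are the set's own, and the bond orders and charges are ours, at B3LYP-D3(BJ)/def2-SVP on the set's geometries. How high is the climb? The calculation gives an 18.7 kcal/mol barrier in electronic energy at B3LYP-D3/TZVP in the gas phase (above the reactant as the data set optimised it on its own). On the barrier: the blind forecast of 14.0 kcal/mol for the barrier in electronic energy at B3LYP-D3/TZVP in the gas phase (above the reactant as the data set optimised it on its own) came out 4.7 kcal/mol too low. How do the two sides compare? The calculation gives a reaction energy of -67.4 kcal/mol in electronic energy at B3LYP-D3/TZVP in the gas phase (between the molecules of the two sides, each as the data set optimised it on its own). For the way back, the calculation gives a reverse barrier of 86.2 kcal/mol in electronic energy at B3LYP-D3/TZVP in the gas phase (above the product as the data set optimised it on its own).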